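`C=[CH:2]/[O+:3]=[C:9](/C)[NH:6][O-:5]`

Two bonds carry the drawn change in this step: C2-O5 forms and C2-O3 breaks. In the reactant `C=[CH:2]/[O+:3]=[C:9](/C)[NH:6][O-:5]` the vinyl carbon C2 is attached to the positively charged O3, which is doubly bonded to C9; C9 also bears a methyl group and N6, and N6 carries the negatively charged O5. In the product `C=[CH:2][O:5][NH:6][C:9](C)=[O:3]` the vinyl group stands on O5, the chain O5, N6, C9 is intact, and both formal charges are gone. The step is thus a shift of the vinyl group from one oxygen to the other within a single molecule. At the saddle point the reacting atoms C2, O3, C9, N6 and O5 form a ring of five atoms.

The saddle point and the minima on both sides of it were optimised at B3LYP-D3(BJ)/def2-SVP; every other level discussed below enters as a single point on those geometries. What remains open is quantitative. How high is the barrier to the vinyl shift, what is the energy of the product against the reactant, and how does each number respond when the level is changed?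

As to convention, energies are given in electronic energy at B3LYP-D3(BJ)/def2-SVP in the gas phase, unless something else is named, and a barrier is counted from the minimum at the reactant end of the path. For the geometry's own level the calculation gives a barrier of 26.3 kcal/mol in electronic energy above the minimum at the reactant end of the path at B3LYP-D3(BJ)/def2-SVP in the gas phase. For the other end of the path it gives a reaction energy of -24.3 kcal/mol in electronic energy between the minima at the two ends of the path at B3LYP-D3(BJ)/def2-SVP in the gas phase.

The nearest relative by name comes next. Here the calculation gives a barrier of 25.9 kcal/mol in electronic energy above the minimum at the reactant end of the path at B3LYP/def2-SVP//B3LYP-D3(BJ)/def2-SVP in the gas phase, and set against B3LYP-D3(BJ)/def2-SVP, B3LYP/def2-SVP//B3LYP-D3(BJ)/def2-SVP moves the barrier, counted from the minimum at the reactant end of the path, by 0.4 kcal/mol, which counts as about the same, both in electronic energy in the gas phase. Alongside it stands a reaction energy of -25.1 kcal/mol in electronic energy between the minima at the two ends of the path at B3LYP/def2-SVP//B3LYP-D3(BJ)/def2-SVP in the gas phase.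

The two remaining levels change name and basis set alike. For one of them the calculation yields a barrier of 27.0 kcal/mol in electronic energy above the minimum at the reactant end of the path at M06-2X/def2-TZVP//B3LYP-D3(BJ)/def2-SVP in the gas phase, accompanied by a reaction energy of -25.4 kcal/mol in electronic energy between the minima at the two ends of the path at M06-2X/def2-TZVP//B3LYP-D3(BJ)/def2-SVP in the gas phase. In terms of the shift, set against B3LYP-D3(BJ)/def2-SVP, M06-2X/def2-TZVP//B3LYP-D3(BJ)/def2-SVP moves the barrier, counted from the minimum at the reactant end of the path, by 0.7 kcal/mol, which counts as about the same, both in electronic energy in the gas phase.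

For the other the calculation returns a barrier of 23.9 kcal/mol in electronic energy above the minimum at the reactant end of the path at ωB97M-V/def2-TZVP//B3LYP-D3(BJ)/def2-SVP in the gas phase, with a reaction energy of -26.8 kcal/mol in electronic energy between the minima at the two ends of the path at ωB97M-V/def2-TZVP//B3LYP-D3(BJ)/def2-SVP in the gas phase. As for the comparison with the geometry's own level, set against B3LYP-D3(BJ)/def2-SVP, ωB97M-V/def2-TZVP//B3LYP-D3(BJ)/def2-SVP lowers the barrier, counted from the minimum at the reactant end of the path, by 2.3 kcal/mol, both in electronic energy in the gas phase.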